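`[CH3:4][OH:6].FC(F)[C:1](C1CCCC1)=[O:9]>>[CH2:4]=[O:6].FC(F)[C@@H:1](C1CCCC1)[OH:9]`

`[CH3:4][OH:6].FC(F)[C:1](c1ccccn1)=[O:9]>>[CH2:4]=[O:6].FC(F)[C@@H:1](c1ccccn1)[OH:9]`

The two reactions shown share their class: either one, taken from left to right as drawn, is an uncatalysed transfer of two hydrogens from an alcohol to a carbonyl group.

Both reactions share one alcohol on the left-hand side, methanol, with its carbon C4 and its oxygen O6. Beside it stands a ketone whose carbonyl carbon C1 carries a difluoromethyl group and is double-bonded to O9. The right-hand side of each reaction holds formaldehyde and a secondary alcohol, in which C1 bears the hydroxyl oxygen O9. The changes in bonding are the same in both reactions. Two bonds form: H4-C1, which places on C1 the hydrogen that C4 held, and H6-O9, which places on O9 the hydrogen that O6 held. Two bonds break: H4-C4 and O6-H6. C4-O6 rises to a double bond, and C1-O9 drops to a single bond. One group is changed between the two reactions. The cyclopentyl member has a saturated five-membered carbon ring on C1, joined through one ring carbon. The 2-pyridyl member has a pyridine ring on C1, joined through the ring carbon next to the ring nitrogen. On each side of each reaction, this group stands directly on C1, an atom whose bonds change, and on the right-hand side it shares C1 with the former H4 and O9.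

Which member has the lower, that is the more negative, reaction energy is said only for differences above 1.0 kcal/mol; both reaction energies are defined alike: the difference between the separate, relaxed molecules of the two sides, with the left-hand side subtracted; only the level changes; the reaction energies stay electronic and in the gas phase; reactants and products keep the structures optimised at B3LYP-D3(BJ)/def2-SVP, at whichever level their energy is computed.

The cyclopentyl member's reaction energy at B3LYP-D3(BJ)/def2-SVP amounts to 2.6 kcal/mol, the 2-pyridyl member's to -1.5 kcal/mol; the two differ by 4.1 kcal/mol, with the 2-pyridyl member the lower.

At ωB97M-V/def2-TZVP the reaction energy of the cyclopentyl member is 3.1 kcal/mol and that of the 2-pyridyl member -1.2 kcal/mol; the difference comes to 4.3 kcal/mol, and the lower value belongs to the 2-pyridyl member.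

The difference, the 2-pyridyl member's reaction energy less the cyclopentyl member's, is itself a reaction energy: that of a formal exchange, the 2-pyridyl member's reaction run forwards and the cyclopentyl member's run backwards.

On going from B3LYP-D3(BJ)/def2-SVP to ωB97M-V/def2-TZVP the reaction energy of the cyclopentyl member shifts by +0.5 kcal/mol, the one of the 2-pyridyl member by +0.3 kcal/mol; that takes the difference from -4.1 kcal/mol to -4.3 kcal/mol: a change of 0.2 kcal/mol.

In this class, where 249 pairs of 225 reactions are counted, signs aside, the median is 0.6 kcal/mol for a reaction energy's shift and 0.5 kcal/mol for a difference's change, and 1.2 kcal/mol bounds the change in eight pairs out of ten; 157 pairs can be ranked at B3LYP-D3(BJ)/def2-SVP, and at ωB97M-V/def2-TZVP the ranking is unchanged in 139, reversed in none and lost, as too close, in 18; this pair was itself counted.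

For a pair of the class that was not counted, carry the difference at B3LYP-D3(BJ)/def2-SVP over unchanged; eight times out of ten the difference at ωB97M-V/def2-TZVP lies within 1.2 kcal/mol of that; of the 157 ranked pairs the ranking survives in 139; for a single reaction energy the median shift is 0.6 kcal/mol, above the difference's 0.5 kcal/mol yet under two times that; the accuracy of either level is not what these counts test.

This pair's own difference changes by 0.2 kcal/mol between the two settings, within the rule's 1.2 kcal/mol; the ranking is the same both times: the 2-pyridyl member lies lower at B3LYP-D3(BJ)/def2-SVP and at ωB97M-V/def2-TZVP.

How often such an estimate holds was counted on some computed cases of the class; for further cases it may hold less often.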